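Begin with what our forecaster had in front of it: the structures, the bonds that change, the level and the medium, and none of the calculation's numbers. You are in the same seat now, so let us look at what it could see. Here is the step as drawn: `COC(OC)[C@@H:2]1[C:8](=O)[CH:3]=[C:6]1C(F)(F)F>>COC(OC)/[CH:2]=[C:6](\C(F)(F)F)[CH:3]=[C:8]=O`. The step drawn here, read from left to right, is an electrocyclic ring opening of a cyclobutenone to a vinylketene.

What can you read off the left side? It holds a four-membered ring with a carbonyl group and a ring double bond. Walk round that ring and you pass C2, C8, C3 and C6, then come back to C2. C2 carries the dimethoxymethyl group, and C6 carries the trifluoromethyl group. The right side is an open chain that ends in a ketene at C8. What has to change? C8-C2 breaks, C6-C2 rises to a double bond, C8-C3 rises to a double bond, and C3-C6 drops to a single bond.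

What would you do with only that? The forecaster pictured one sigma bond breaking while the pi system reorganised in the same motion. It reasoned that the dimethoxymethyl group on C2 would be a mild donor and would ease the opening somewhat. It thought the saturated acetal carbon would keep that help modest. The trifluoromethyl group on C6 should be strongly withdrawing, and the forecaster mistakenly took it to disfavour negative character building on the alkene end, though such a group stabilises nearby negative charge. The forecaster concluded that the barrier would lie somewhat below that of the unsubstituted cyclobutenone.

And the transition state? The forecaster expected C8-C2 to be stretched beyond a normal single bond and short of broken. It reasoned that the ring torsion would be roughly midway through its turn, so the transition state would be central.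

Now turn to the calculation, and note the terms: what follows is free energy (low modes after Grimme, 1 M) at ωB97M-V/def2-TZVP on geometries from B3LYP-D3(BJ)/def2-SVP in the gas phase wherever nothing else is named, with each barrier counted from the reactant at its lowest located minimum.

How high is the climb? The calculation gives a barrier in free energy (low modes after Grimme, 1 M) above the reactant at its lowest located minimum at ωB97M-V/def2-TZVP//B3LYP-D3(BJ)/def2-SVP in the gas phase that comes to 25.8 kcal/mol. The blind forecast of 26.0 kcal/mol for the barrier in free energy (low modes after Grimme, 1 M) above the reactant at its lowest located minimum at ωB97M-V/def2-TZVP//B3LYP-D3(BJ)/def2-SVP in the gas phase lies 0.2 kcal/mol over the calculated value and counts as a hit.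

And the balance between the two sides? Here you are looking at a reaction energy of -1.5 kcal/mol in free energy (low modes after Grimme, 1 M) between the separate, relaxed molecules of the two sides at ωB97M-V/def2-TZVP//B3LYP-D3(BJ)/def2-SVP in the gas phase.

Now go to the bond that breaks. Along the path you start with C8-C2 measuring 1.58 Å at the reactant end of the path and arrive at C8-C2 measuring 2.10 Å at the transition state. The forecast of 2.15 Å for C8-C2 is 0.05 Å longer than the calculated value and counts as a hit.

Bond orders and charges come next, and one note on terms: charges are IAO charges and bond orders are Wiberg bond orders in the IAO basis, at B3LYP-D3(BJ)/def2-SVP. Look at the two carbons of the breaking bond. The carbonyl end has a charge of 0.39 e on C8 at the reactant end of the path and then a charge of 0.40 e on C8 at the transition state. The other end has a charge of -0.18 e on C2 at the reactant end of the path and then a charge of -0.23 e on C2 at the transition state.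

How far have the bonds come at the saddle point? You read C8-C2 with a bond order of 0.43, C8-C3 with a bond order of 1.31 and C6-C2 with a bond order of 1.30. Beside these stands C3-C6 with a bond order of 1.43. C8-C2 has made 56% of its change in bond order. The path has a single stage. That leaves the position of the saddle point on the path: the blind forecast that the transition state would be central holds: the transition state is central.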